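Which bonds change in the step `CC(C)(C)[N+:7](=[CH2:4])[O-:9].CO[C:2]#[CH:5]>>CO[C:2]1=[CH:5][O:9][N:7](C(C)(C)C)[CH2:4]1`, and what barrier does the calculation give it?

In `CC(C)(C)[N+:7](=[CH2:4])[O-:9]` a tert-butyl group sits on N7, which also carries O9 and is doubly bonded to C4, a methylene carbon with two hydrogens and no other substituent. In `CO[C:2]#[CH:5]` a methoxy group sits on C2, and the other alkyne carbon, C5, bears one hydrogen. The step drawn here, read from left to right, is a 1,3-dipolar cycloaddition of a nitrone to an alkyne.

As drawn, N7 carries a formal positive charge and O9 a formal negative charge, while the alkyne has no formal charge. Neither reactant contains a ring. Two bonds form in this step, each joining an atom of one molecule to an atom of the other. C4 bonds to C2, the alkyne carbon that bears the methoxy group, and C4-C2 is the new carbon-carbon bond. O9 bonds to C5, the alkyne carbon that bears the hydrogen, and O9-C5 is the new carbon-oxygen bond. On the nitrone side, C4-N7 drops to a single bond. On the alkyne side, C2-C5 drops to a double bond. No bond inside the methoxy group or the tert-butyl group changes.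

The product `CO[C:2]1=[CH:5][O:9][N:7](C(C)(C)C)[CH2:4]1` holds a new ring, closed through C2, C5, O9, N7 and C4, and it carries no formal charges. In that ring C2 bears the methoxy group, C5 bears its hydrogen, N7 bears the tert-butyl group, and C4 is a methylene carbon.

On geometries from B3LYP-D3(BJ)/def2-SVP throughout: electronic energies in the gas phase, with barriers from the separated molecules. This step's barrier reads 15.0 kcal/mol at M06-2X/def2-TZVP and 13.7 kcal/mol at ωB97M-V/def2-TZVP, a move by -1.3 kcal/mol. Of its class 194 steps are computed alike: for them that move has a median of -1.2 kcal/mol, and eight of ten lie between -1.9 kcal/mol and -0.8 kcal/mol: this step lies inside that span. For a next step of this class computed alike: add the class's median to the barrier at M06-2X/def2-TZVP and allow for 0.7 kcal/mol: in eight of ten or more of these steps the sum lay that near the barrier at ωB97M-V/def2-TZVP. For this step too the sum came within the allowance: 13.8 kcal/mol, 0.1 kcal/mol from its barrier at ωB97M-V/def2-TZVP; taken as it is, the barrier at M06-2X/def2-TZVP misses that at ωB97M-V/def2-TZVP by 1.3 kcal/mol; this step is one of the 194 steps counted.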